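`COC(=O)[C@:7]12C[C@@H]([Se]C)[C@H:5]([CH:4]=[CH:2]1)[O:3][C:6]2=O`

Notes on this one, structures only for now. C7 is a quaternary carbon: it carries the ester group and is bonded to the lactone carbonyl carbon C6, to the alkene carbon C2 and to a ring methylene. C5 carries the lactone oxygen O3 and is bonded to the other alkene carbon C4 and to the ring carbon that bears the methylselenyl group. Three two-atom bridges join C7 and C5: C6 with O3, C2 with C4, and the methylene with the selenium-bearing carbon.

The reaction as drawn: `COC(=O)[C@:7]12C[C@@H]([Se]C)[C@H:5]([CH:4]=[CH:2]1)[O:3][C:6]2=O>>COC(=O)[C:7]1=[CH:2][CH:4]=[CH:5][C@H]([Se]C)C1.O=[C:6]=[O:3]`.

As drawn, from left to right, this step is a retro-Diels-Alder loss of carbon dioxide from the bicyclic adduct of a 2-pyrone and an alkene.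

Reading across the arrow, C7-C6 and C5-O3 break. C7-C2 rises to a double bond, C4-C5 rises to a double bond, and C2-C4 drops to a single bond. O3-C6 rises to a double bond in the departing carbon dioxide. The transition state is s-cis: the non-reacting carbonyl group on C7 has its oxygen on the same side of its bond to C7 as the forming double bond C7-C2.

What could be said from the drawing alone? The forecaster reasoned that two strong sigma bonds would have to break and that the incipient pi systems would repay only part of that cost. The forecaster thought that forming very stable carbon dioxide and conjugating the new diene with the ester would favour the products electronically. The forecaster concluded that the reaction would run downhill on a purely electronic scale.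

So, how high is the climb? For the energies, the level is ωB97M-V/def2-TZVP//B3LYP-D3(BJ)/def2-SVP in the gas phase and the energies are given in electronic energy, unless something else is named; a barrier is counted from the reactant at its lowest located minimum. The calculation has a barrier in electronic energy above the reactant at its lowest located minimum at ωB97M-V/def2-TZVP//B3LYP-D3(BJ)/def2-SVP in the gas phase that comes to 37.3 kcal/mol.

The blind forecast of 32.0 kcal/mol for the barrier in electronic energy above the reactant at its lowest located minimum at ωB97M-V/def2-TZVP//B3LYP-D3(BJ)/def2-SVP in the gas phase was 5.3 kcal/mol too low.

The count has a second starting point, and from it the saddle point stands at a barrier in electronic energy above the minimum at the reactant end of the path at ωB97M-V/def2-TZVP//B3LYP-D3(BJ)/def2-SVP in the gas phase that comes to 36.2 kcal/mol.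

Next question: the level of theory. Keeping the structures of the saddle point and of the minima on both sides as B3LYP-D3(BJ)/def2-SVP gave them, the barrier in electronic energy above the reactant at its lowest located minimum in the gas phase is 30.0 kcal/mol at B3LYP-D3(BJ)/def2-SVP, 29.5 kcal/mol at B3LYP/6-31G(d), 39.6 kcal/mol at M06-2X/6-31G(d), 37.6 kcal/mol at ωB97X-D/def2-SVP and 37.3 kcal/mol at ωB97M-V/def2-TZVP. Taken one at a time against the geometry's own level, going from B3LYP-D3(BJ)/def2-SVP to B3LYP/6-31G(d)//B3LYP-D3(BJ)/def2-SVP, in electronic energy in the gas phase, moves the barrier, counted from the reactant at its lowest located minimum, by 0.5 kcal/mol, which counts as about the same. Next, going from B3LYP-D3(BJ)/def2-SVP to M06-2X/6-31G(d)//B3LYP-D3(BJ)/def2-SVP, in electronic energy in the gas phase, raises the barrier, counted from the reactant at its lowest located minimum, by 9.6 kcal/mol. The third comparison is this one: going from B3LYP-D3(BJ)/def2-SVP to ωB97X-D/def2-SVP//B3LYP-D3(BJ)/def2-SVP, in electronic energy in the gas phase, raises the barrier, counted from the reactant at its lowest located minimum, by 7.6 kcal/mol.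

The last variation is a continuum around the molecule, two models for each of two solvents. For the one pair, going from the gas phase to a conductor-like polarizable continuum model of acetonitrile at B3LYP-D3(BJ)/def2-SVP, in electronic energy, lowers the barrier, counted from the reactant at its lowest located minimum, by 2.5 kcal/mol, and going from the gas phase to the SMD (solvation model based on density) continuum model of acetonitrile at B3LYP-D3(BJ)/def2-SVP, in electronic energy, lowers the barrier, counted from the reactant at its lowest located minimum, by 2.0 kcal/mol. For the other pair, going from the gas phase to a conductor-like polarizable continuum model of toluene at B3LYP-D3(BJ)/def2-SVP, in electronic energy, lowers the barrier, counted from the reactant at its lowest located minimum, by 1.1 kcal/mol, and going from the gas phase to the SMD (solvation model based on density) continuum model of toluene at B3LYP-D3(BJ)/def2-SVP, in electronic energy, moves the barrier, counted from the reactant at its lowest located minimum, by 0.9 kcal/mol, which counts as about the same.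

That leaves where the step leads. The path ends with a reaction energy of -14.5 kcal/mol in electronic energy between the minima at the two ends of the path at ωB97M-V/def2-TZVP//B3LYP-D3(BJ)/def2-SVP in the gas phase. Beside it stands a reaction energy of -19.9 kcal/mol in electronic energy between the minima at the two ends of the path at B3LYP-D3(BJ)/def2-SVP in the gas phase. The step also comes with a reaction energy of -8.8 kcal/mol in electronic energy between the separate, relaxed molecules of the two sides at ωB97M-V/def2-TZVP//B3LYP-D3(BJ)/def2-SVP in the gas phase.

The blind forecast of -10.0 kcal/mol for the reaction energy in electronic energy between the separate, relaxed molecules of the two sides at ωB97M-V/def2-TZVP//B3LYP-D3(BJ)/def2-SVP in the gas phase was 1.2 kcal/mol too low, which counts as a hit.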